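`C/[N:6]=[N+:8](\C)[N-:7]c1c(F)c(F)c(F)c(F)c1F.Br[C:2]#[CH:3]`

Two new bonds have to be made, N6-C3 and N7-C2, and this is the reaction that asks for them: `C/[N:6]=[N+:8](\C)[N-:7]c1c(F)c(F)c(F)c(F)c1F.Br[C:2]#[CH:3]>>C[N:6]1[N:8](C)[N:7](c2c(F)c(F)c(F)c(F)c2F)[C:2](Br)=[CH:3]1`. The step drawn here, read from left to right, is a 1,3-dipolar cycloaddition of an azimine to an alkyne. What about bonds to be broken? The drawing shows none that comes apart. N6-N8 drops to a single bond, and C2-C3, a triple bond in the alkyne, is a double bond in the product.

Now, what are you looking at in each partner? The azimine is a chain of three nitrogens. At one end stands N6, with a methyl group and a double bond to the middle atom, N8. N8 carries the positive formal charge and a second methyl group. At the other end stands N7, with the negative formal charge and a pentafluorophenyl ring. The alkyne is bromoacetylene: C2 bears the bromine and C3 bears the hydrogen.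

Which end meets which carbon? The methyl-bearing N6 meets the hydrogen-bearing carbon, and the aryl-bearing N7 meets the bromine-bearing carbon. And what do you get? The product is a ring of five atoms, three nitrogens in a row and two carbons, and it carries no formal charges.

Every barrier is taken from the separated molecules; the barriers told here are electronic energies, all at B3LYP-D3(BJ)/def2-SVP; no structure was relaxed in a solvent model: each such model acts on the gas-phase geometries as they are. This step has a barrier of 14.3 kcal/mol in a conductor-like polarizable continuum model of acetonitrile and one of 12.9 kcal/mol in the SMD (solvation model based on density) continuum model of acetonitrile; the shift with the change of model is -1.4 kcal/mol. Taking the 418 counted steps of the class together, the median of the shifts is -1.0 kcal/mol, and -1.5 kcal/mol to -0.5 kcal/mol is the span of eight in ten; this step, itself counted, lies within that span. Where a further step of this class comes in, take 1.0 kcal/mol off its barrier in the conductor-like model of acetonitrile to estimate the one in the SMD model of acetonitrile, in most cases within 0.5 kcal/mol, the span's greatest distance from the median; no error of a continuum model is in that margin, only the spread of the shift. Carried out on this step, the rule gives 14.3 kcal/mol less 1.0 kcal/mol, that is 13.3 kcal/mol; the barrier computed in the SMD model of acetonitrile is 12.9 kcal/mol, and that leaves 0.4 kcal/mol, inside the margin; without the 1.0 kcal/mol of the rule the gap is 1.4 kcal/mol.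

How often such an estimate holds was counted on some computed cases of the class; for further cases it may hold less often.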